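In `CC/[CH:9]=[N+:7](/C)[O-:3].C[CH:1]=[CH2:4]>>CC[C@@H:9]1[N:7](C)[O:3][C@H:1](C)[CH2:4]1`, two new bonds must form, C9-C4 and O3-C1. C9-N7 drops to a single bond, and C4-C1 drops to a single bond. The step drawn here, read from left to right, is a 1,3-dipolar cycloaddition of a nitrone to an alkene. C9 carries the ethyl group and N7 a methyl group, with the formal positive charge on N7 and the formal negative charge on O3. On the other partner, C1 carries a methyl group and C4 is the methylene end. In the product, C9, N7, O3, C1 and C4 make up a ring of five atoms. At the saddle point the reacting atoms form a ring of five atoms, and the arrangement treated here is exo.

How high is the barrier on this path? And if one saddle point can be quoted as several numbers, what does each of them name?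

For the numbers that now enter, here the level is ωB97M-V/def2-TZVP//B3LYP-D3(BJ)/def2-SVP in the gas phase, energies are told in electronic energy and a barrier is measured from the separated molecules, save where something else is named. On that footing the saddle point stands at a 13.5 kcal/mol barrier at ωB97M-V/def2-TZVP//B3LYP-D3(BJ)/def2-SVP in the gas phase, in electronic energy, above the separated molecules. With the zero-point term included, the same saddle point comes at a 15.1 kcal/mol barrier at ωB97M-V/def2-TZVP//B3LYP-D3(BJ)/def2-SVP in the gas phase, in electronic energy with zero-point energy, above the separated molecules. The next kind of energy on the way is enthalpy, where the calculation places a 14.3 kcal/mol barrier at ωB97M-V/def2-TZVP//B3LYP-D3(BJ)/def2-SVP in the gas phase, in enthalpy, above the separated molecules.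

Free energy brings two further choices, the treatment of the low modes and the standard state. The harmonic treatment comes to a 27.7 kcal/mol barrier at ωB97M-V/def2-TZVP//B3LYP-D3(BJ)/def2-SVP in the gas phase, in free energy (harmonic, 1 atm), above the separated molecules. Treating the low modes after Grimme yields a 27.9 kcal/mol barrier at ωB97M-V/def2-TZVP//B3LYP-D3(BJ)/def2-SVP in the gas phase, in free energy (low modes after Grimme, 1 atm), above the separated molecules. The standard state of a free energy for a dissolved species names the fixed concentration at which that species is counted, in place of a fixed gas pressure. On the concentration scale, the harmonic treatment comes to a 25.8 kcal/mol barrier at ωB97M-V/def2-TZVP//B3LYP-D3(BJ)/def2-SVP in the gas phase, in free energy (harmonic, 1 M), above the separated molecules. The Grimme treatment on that scale yields a 26.0 kcal/mol barrier at ωB97M-V/def2-TZVP//B3LYP-D3(BJ)/def2-SVP in the gas phase, in free energy (low modes after Grimme, 1 M), above the separated molecules.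

The next question is what other levels of theory make of the same geometries. The barrier in electronic energy above the separated molecules in the gas phase, always with the saddle point and the minima on both sides as optimised at B3LYP-D3(BJ)/def2-SVP, comes to 8.5 kcal/mol at B3LYP-D3(BJ)/def2-SVP, 12.4 kcal/mol at M06-2X/6-311+G(d,p), 7.4 kcal/mol at PBE0-D3(BJ)/def2-SVP and 13.5 kcal/mol at ωB97M-V/def2-TZVP. Taken singly, going from B3LYP-D3(BJ)/def2-SVP to M06-2X/6-311+G(d,p)//B3LYP-D3(BJ)/def2-SVP, in electronic energy in the gas phase, raises the barrier, counted from the separated molecules, by 3.9 kcal/mol, whereas going from B3LYP-D3(BJ)/def2-SVP to PBE0-D3(BJ)/def2-SVP//B3LYP-D3(BJ)/def2-SVP, in electronic energy in the gas phase, lowers the barrier, counted from the separated molecules, by 1.1 kcal/mol.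

What remains is the medium, treated for two solvents with two continuum models each. With the first solvent, the barrier, counted from the separated molecules, rises by 2.9 kcal/mol on the way from the gas phase into a conductor-like polarizable continuum model of acetonitrile, at B3LYP-D3(BJ)/def2-SVP, in electronic energy, and the barrier, counted from the separated molecules, rises by 2.5 kcal/mol on the way from the gas phase into the SMD (solvation model based on density) continuum model of acetonitrile, at B3LYP-D3(BJ)/def2-SVP, in electronic energy. With the second, the barrier, counted from the separated molecules, rises by 1.6 kcal/mol on the way from the gas phase into a conductor-like polarizable continuum model of toluene, at B3LYP-D3(BJ)/def2-SVP, in electronic energy, and the barrier, counted from the separated molecules, rises by 1.7 kcal/mol on the way from the gas phase into the SMD (solvation model based on density) continuum model of toluene, at B3LYP-D3(BJ)/def2-SVP, in electronic energy.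

Where does the step lead, once the ring is closed? The path ends with a -24.5 kcal/mol reaction energy at B3LYP-D3(BJ)/def2-SVP in the gas phase, in electronic energy, between the minima at the two ends of the path. The calculation also finds a -29.7 kcal/mol reaction energy at ωB97M-V/def2-TZVP//B3LYP-D3(BJ)/def2-SVP in the gas phase, in electronic energy, between the minima at the two ends of the path.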